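The bonds to be made and broken can be read from `C/[N:6]=[C:7](\C(F)(F)F)[CH-:2][N+:3]#[C:8]C1CCCC1>>C[n:6]1[c:7](C(F)(F)F)[cH:2][n:3][c:8]1C1CCCC1`. As drawn, from left to right, this step is a ring closure of a C-imidoyl nitrile ylide to an imidazole. The drawing has C8-N6 as its one new bond, and it has no bond that breaks. The reacting atoms form an open chain in the reactant, in the sequence N6, C7, C2, N3, C8. N6 carries a methyl group and is joined to C7 by a double bond. C7 carries a trifluoromethyl group and a single bond to C2. C2 bears one hydrogen and the formal negative charge, and N3 bears the formal positive charge. C8, joined to N3 by a triple bond, carries a cyclopentyl ring. The new bond links the two ends of the chain, and each end has two neighbours in the reactant and three in the product. The product is an imidazole with a five-membered ring and no formal charges. In one alternating drawing of that ring, C2-C7 rises to a double bond, C7-N6 drops to a single bond, and C8-N3 goes from triple to double. As its zero a barrier has the reactant at its lowest located minimum; one level serves throughout, B3LYP-D3(BJ)/def2-SVP, and the energies are electronic; a solvent model enters by single points alone, on the geometries optimised in the gas phase. For this step a barrier of 1.6 kcal/mol in the gas phase stands beside one of 2.1 kcal/mol in a conductor-like polarizable continuum model of acetonitrile: a change of +0.5 kcal/mol. Taking the 77 counted steps of the class together, a median shift of +0.9 kcal/mol is found, and a span of +0.5 kcal/mol to +1.3 kcal/mol for eight of ten; this step, itself counted, lies at the lower edge of that span. When a further step of the class is taken up, add 0.9 kcal/mol to the value in the gas phase, and the result estimates that step's barrier in the conductor-like model of acetonitrile, plus or minus 0.4 kcal/mol, the span's greatest distance from the median; what the margin covers is the shift's spread among the counted steps, not a model's error. With this step's own numbers the rule reads 1.6 kcal/mol plus 0.9 kcal/mol, or 2.5 kcal/mol; in the conductor-like model of acetonitrile the calculation finds 2.1 kcal/mol, a distance of 0.4 kcal/mol, inside the margin; without the 0.9 kcal/mol of the rule the gap is 0.5 kcal/mol.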